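`O=c1o[cH:9][cH:2][cH:8][c:6]1C(F)(F)F.FC(F)[C:5]#[CH:1]>>O=C1O[C@H:9]2[CH:2]=[CH:8][C@:6]1(C(F)(F)F)[C:5](C(F)F)=[CH:1]2`

`C[Si](C)(C)[c:6]1c(=O)o[cH:9][cH:2][cH:8]1.FC(F)[C:5]#[CH:1]>>C[Si](C)(C)[C@@:6]12C(=O)O[C@@H:9]([CH:2]=[CH:8]1)[CH:1]=[C:5]2C(F)F`

The two reactions drawn here belong to one class: read from left to right, each is a Diels-Alder reaction of a 2-pyrone with an alkyne.

Both reactions use the same alkyne, a terminal alkyne with hydrogen on C1 and a difluoromethyl group on C5. Both also use the same pyrone skeleton, a six-membered ring that holds a ring oxygen and a carbonyl carbon joined to each other. From the ring oxygen the path runs through C9, C2, C8 and C6 and back to the carbonyl carbon. The pyrone supplies the diene, C9=C2-C8=C6, and the alkyne supplies C5 and C1. In each reaction, two new bonds form: C6-C5 and C9-C1. No bond breaks as drawn. C6-C8 and C2-C9 each drop to a single bond, and C8-C2 rises to a double bond. C5-C1, a triple bond in the alkyne, is a double bond in the product.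

The one group that is changed sits on C6, a reacting atom that gains the new bond to C5. C6 also stands next to the carbonyl carbon. The trifluoromethyl member carries a trifluoromethyl group there, attached through carbon, and the trimethylsilyl member carries a trimethylsilyl group, attached through silicon. Each product is a bridged bicyclic lactone with C6 and C9 as bridgeheads, linked by three two-atom bridges: C8=C2, C5=C1 and the ester unit. The changed group stays on bridgehead C6, beside C5 and its difluoromethyl group.

Two barriers that lie 1.0 kcal/mol or less apart count as too close to call; both members' barriers are counted from the separated molecules; no structure is optimised anew for the other kind of energy: geometries and harmonic frequencies are those of B3LYP-D3(BJ)/def2-SVP; the level and the medium stay the same throughout: B3LYP-D3(BJ)/def2-SVP, in the gas phase; the free energies are for 298.15 K, each molecule taken as an ideal gas at 1 atm; two freely moving molecules have become one body at the saddle point, which trades translation and rotation for vibration, and the free energy counts this trade where the electronic energy does not. In electronic energy one finds a barrier of 17.3 kcal/mol for the trifluoromethyl member and of 16.1 kcal/mol for the trimethylsilyl member; between the two lies a gap of 1.2 kcal/mol, the trimethylsilyl member being the lower. The trifluoromethyl member comes to a barrier of 31.7 kcal/mol in free energy, the trimethylsilyl member to one of 31.0 kcal/mol, a gap of 0.7 kcal/mol: too close to call. Going from electronic energy to free energy, the barrier of the trifluoromethyl member moves by +14.4 kcal/mol, that of the trimethylsilyl member by +14.9 kcal/mol; with its sign, as the trimethylsilyl member's barrier less the trifluoromethyl member's, the gap reads -1.2 kcal/mol and then -0.7 kcal/mol: a move of 0.5 kcal/mol. Taking the counted pairs of the class together, 533 pairs of 315 reactions, the median size of a barrier's move is 13.3 kcal/mol, that of a gap's move 0.6 kcal/mol; 1.9 kcal/mol or less holds for eight of ten gaps; of the 344 pairs whose gap is called in electronic energy, the order is kept in free energy by 265, turned round by 4 and too close to call for 75; this pair is among those counted. Where a further pair of the class comes in, the estimate of the gap in free energy is the gap in electronic energy, to within 1.9 kcal/mol in eight cases of ten; a barrier by itself moves by 13.3 kcal/mol in the median, at least twice as far as a gap (0.6 kcal/mol); the 1.9 kcal/mol comes from the spread of the gaps' moves and holds nothing of the error of the harmonic treatment. Here the gap moves by 0.5 kcal/mol and so lies within the 1.9 kcal/mol that eight of ten keep; the trimethylsilyl member has the lower barrier in electronic energy; in free energy the two are too close to call.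

How often such an estimate holds was counted on some computed cases of the class; for further cases it may hold less often.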